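`C/C=N\N[CH:5]1[O:9][NH:2]1`

What has to happen to the bonds? C5-O9 breaks, and the drawn structures show nothing else made or cut. In `C/C=N\N[CH:5]1[O:9][NH:2]1` the atoms C5, O9 and N2 close a three-membered ring, and C5 also carries the nitrogen of the hydrazone chain. In `C/C=N\[NH+]=[CH:5]\[NH:2][O-:9]` that ring is open: O9 stays on N2 and bears a negative formal charge, while the chain nitrogen next to C5 is drawn with a double bond to C5 and a positive formal charge. O9 and N2 remain joined throughout.

Before any energy is quoted, a sceptic asks what the number refers to. Here the level is B3LYP-D3(BJ)/def2-SVP in the gas phase and the energies are given in electronic energy, unless something else is named; a barrier is counted from the minimum at the reactant end of the path. The saddle point and the minima on both sides were optimised there, and every other level enters as a single point on those structures.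

Two things are open. How does the height of the barrier for this ring opening depend on the level that is named with it? And what does the energy of the open form, set against the ring, come to at each level?

Take the shifts as the starting point of the answer. For one of the other levels, set against B3LYP-D3(BJ)/def2-SVP, M06-2X/def2-TZVP//B3LYP-D3(BJ)/def2-SVP raises the barrier, counted from the minimum at the reactant end of the path, by 4.2 kcal/mol, both in electronic energy in the gas phase. For the remaining level, set against B3LYP-D3(BJ)/def2-SVP, ωB97M-V/def2-TZVP//B3LYP-D3(BJ)/def2-SVP raises the barrier, counted from the minimum at the reactant end of the path, by 1.7 kcal/mol, both in electronic energy in the gas phase.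

What are the heights themselves, in the same order of levels? Keeping the structures of the saddle point and of the minima on both sides as B3LYP-D3(BJ)/def2-SVP gave them, the barrier in electronic energy above the minimum at the reactant end of the path in the gas phase is 33.7 kcal/mol at B3LYP-D3(BJ)/def2-SVP, 37.9 kcal/mol at M06-2X/def2-TZVP and 35.4 kcal/mol at ωB97M-V/def2-TZVP.

There remains the energy between the two ends of the path. At the geometry's own level the calculation finds a reaction energy in electronic energy between the minima at the two ends of the path at B3LYP-D3(BJ)/def2-SVP in the gas phase that comes to -14.3 kcal/mol. The next single points yield a reaction energy in electronic energy between the minima at the two ends of the path at M06-2X/def2-TZVP//B3LYP-D3(BJ)/def2-SVP in the gas phase that comes to -7.8 kcal/mol. The third entry is a reaction energy in electronic energy between the minima at the two ends of the path at ωB97M-V/def2-TZVP//B3LYP-D3(BJ)/def2-SVP in the gas phase that comes to -7.7 kcal/mol.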